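The bonds that form and break are read from this step: `O=[N+]([O-])c1cc(-c2nc3sccn3c2[CH:5]=[O:3])ccc1F.[RuH:4]<-1<-2<-3<-4<-56(<-[cH]7[cH]1[cH]2[cH]3[cH]4[cH]75)<-[NH2:1]CC[N]6S(=O)(=O)c1ccc(cc1)C>>O=[N+]([O-])c1cc(-c2nc3sccn3c2[CH2:5][OH:3])ccc1F.[Ru:4]<-1<-2<-3<-4<-56(<-[cH]7[cH]5[cH]4[cH]3[cH]1[cH]72)[NH:1]CC[N]6S(c1ccc(cc1)C)(=O)=O`. By the drawing, C5-H4 and O3-H1 form while Ru4-H4 and N1-H1 break. The step is the reduction of a carbonyl group by a ruthenium hydride and the amine bound beside it. At the start Ru4 carries benzene and a tosylated ethylenediamine. Ru4 also holds the hydrogen H4, and N1, the amine nitrogen bound to the metal, carries H1. The partner is an aldehyde: C5 is its carbon, double-bonded to O3 and attached to a fused bicyclic ring that contains sulfur and nitrogen and bears a phenyl group with nitro and fluoro substituents. Coordinates and energies were obtained with a neural network potential, OrbMol v2. At the start and at the end the two molecules lie together as one complex. In the arrangement computed, the aromatic ring on C5 points away from the ring ligand of Ru4.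

The forecaster saw the drawing, the kind of step, the method and a note on the starting form, and no number. The forecaster reasoned that the strongly donating ring ligand pushed hydride H4 towards C5, while the sulfonyl group made H1 fairly acidic (both probably misjudged, as benzene is only a modest donor and H1 owes its acidity mainly to the binding of N1 to Ru4), giving a matched pair held together on the metal and the nitrogen. It judged that the aldehyde sat in this pocket with O3 already hydrogen-bonded to H1, leaving little reorganisation to do. It mistook the fused ring system, which is in fact electron-rich and donates into the carbonyl, for an electron-poor one drained further by the remote aryl ring, and so regarded C5, an unhindered aldehyde carbon, as a very good acceptor and expected an exothermic step with an early saddle point. It predicted one concerted but strongly asynchronous event, in which hydride moved first and H1 stayed mostly on nitrogen until O3 had gained substantial charge. It reasoned that nothing outside the complex stabilised the developing charge separation, but that the hydrogen bond to O3 offset much of this cost. It judged the orientation of the aromatic group the less favourable one, as the attractive contact between the benzene hydrogens and the aromatic pi cloud was lost, and it added a little to the barrier on that account. For the geometry, it expected the metal-hydride bond to stretch only modestly and the forming bond to remain long, well above its final length.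

OrbMol v2 aims to copy ωB97M-V/def2-TZVPD; a small network taught at that level on like steps corrected the electronic energies. The electronic energies hold no zero-point energy, and a hydrogen moves in this step. Gas-phase electronic energy is meant, counted from the starting form. The calculation locates a saddle point 15.9 kcal/mol above the start. A single conformer and arrangement of the partners was followed, and a lower one is not ruled out. The guess of 7.0 kcal/mol for the barrier ended up 8.9 kcal/mol too low. The second minimum sits 1.0 kcal/mol above the first. The profile also holds an activation barrier of 14.9 kcal/mol for the way back.

At the transition state the hydride lies nearer to carbon than to the metal but still bridges both, and the proton is on the move. C5-H4 is 1.20 Å at the transition state, and Ru4-H4 reads 1.97 Å at the saddle. On C5-H4 at the saddle the forecaster offered 1.62 Å, which is 0.42 Å too long. On Ru4-H4 at the saddle point the forecaster said 1.69 Å, which is 0.28 Å too short. O3-H1 is 1.37 Å in the transition state, and N1-H1 is 1.15 Å in the transition state. O3-C5 stands at 1.33 Å at the transition state, and Ru4-N1 is 2.10 Å in the transition structure. The angle Ru4-H4-C5 is 149° at the transition state, and the angle N1-H1-O3 measures 167° in the transition structure. No bond lengths are given for the start and the end, as too few were checked. A stop on the way, at an ion pair in which only the hydride has moved, is not ruled out by this method, and it would mean a second saddle point.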